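`CO[C@@H:1]1[C:6](=O)[CH:5]=[C:2]1c1ccc(Cl)cc1`

C6-C1 has to break, and that is the one bond that goes. C6-C5 rises to a double bond. C2-C1 rises to a double bond. C5-C2 drops to a single bond. I write the whole step out for the 4-chlorophenyl member: `CO[C@@H:1]1[C:6](=O)[CH:5]=[C:2]1c1ccc(Cl)cc1>>CO/[CH:1]=[C:2](/c1ccc(Cl)cc1)[CH:5]=[C:6]=O`. The reactant is a four-membered ring, and the product is an open chain ending in a ketene. C6 holds the carbonyl oxygen in the ring and in the chain. C1 holds the methoxy group. C5 holds one hydrogen.

Now the change. The other reactant is `CO[C@H:1]1[C:6](=O)[CH:5]=[C:2]1[Si](C)(C)C`. One group differs, and it stands on C2: 4-chlorophenyl in one member, trimethylsilyl in the other. I place it exactly. C2 is an end of C2-C1 and of C5-C2, and both of these change order. C2 is also bonded to C1, and C1 is an end of C6-C1. The bond from C2 to the group stays in place.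

Three things are open for me. How high is the barrier in each member? How far has C6-C1 gone at each transition state? Where does each step end?

I start with the barrier. One convention for all that comes: unless something else is named, an energy here is an electronic energy at ωB97M-V/def2-TZVP on geometries from B3LYP-D3(BJ)/def2-SVP in the gas phase, and a barrier is counted from the reactant at its lowest located minimum. From the 4-chlorophenyl member to the trimethylsilyl member the barrier in electronic energy above the reactant at its lowest located minimum at ωB97M-V/def2-TZVP//B3LYP-D3(BJ)/def2-SVP in the gas phase goes up by 1.7 kcal/mol, from 37.3 kcal/mol to 39.0 kcal/mol.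

I fix that and move to the saddle points. The bond I ask about next is C6-C1. Its end C1 is the atom bonded to C2. For the progress of a bond, bond orders are Wiberg bond orders in the IAO basis, at B3LYP-D3(BJ)/def2-SVP. How far has C6-C1 gone in each member? The share of its change in bond order that C6-C1 has made at the transition state of the 4-chlorophenyl member, 57%, and that at the transition state of the trimethylsilyl member, 59%, are about the same. I take that as the finding for this bond.

Where on the path does each saddle point stand? The transition state is central in both members.

Now the far end of the step. Each product still carries its group on C2, and C2-C1 is drawn double there. C5-C2 is drawn single, between the two double bonds of the chain. I go to the energy of each step. The reaction energy in electronic energy between the separate, relaxed molecules of the two sides at ωB97M-V/def2-TZVP//B3LYP-D3(BJ)/def2-SVP in the gas phase for the 4-chlorophenyl member, -1.1 kcal/mol, is higher than that for the trimethylsilyl member, -5.6 kcal/mol.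

One last look at the same pair of barriers, from the method behind the geometries. The barrier in electronic energy above the reactant at its lowest located minimum at B3LYP-D3(BJ)/def2-SVP in the gas phase for the 4-chlorophenyl member, 33.2 kcal/mol, is lower than that for the trimethylsilyl member, 36.5 kcal/mol.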